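Groups, straight off the drawing: `c1cc(S[C:4]([O:3][CH2:8][CH:9]=[CH2:7])=[S:6])ccn1>>c1cc(S[C:4](=[O:3])[S:6][CH2:7][CH:9]=[CH2:8])ccn1`. C4 is the centre of the reactant, a thiocarbonyl carbon with three things on it: S6 doubly bonded, O3 singly bonded, and a second sulfur that links it to a pyridine ring. That sulfur sits on the ring carbon opposite the ring nitrogen. O3 carries the allyl chain: C8 is the methylene next to oxygen, C9 is the middle carbon, and C7 is the terminal methylene, doubly bonded to C9. The three allyl carbons bear hydrogens and nothing else. The pyridine ring has six atoms, one of them nitrogen, and carries the sulfur as its only group. The reacting atoms are O3, C4, S6, C7, C9 and C8, a ring of six at the saddle point. In one drawn step S6-C7 forms at the terminal end of the chain and O3-C8 breaks. In the same step S6-C4 drops to a single bond and C4-O3 rises to a double bond, while C9-C7 drops to a single bond and C8-C9 rises to a double bond. What is new in the product: C4 is now a carbonyl carbon bearing two sulfurs, and the allyl chain hangs on S6 through C7, with C8 as its new terminal methylene. For this reaction's class there is a card (the numbers of one class's reactions, counted together), made from 33 reactions that we computed ourselves; as drawn, each is a [3,3] rearrangement of an O-allylic thiono compound to the S-allylic thiolo compound, drawn as one step; without exception they start from an O-allyl xanthate whose allyl part bears no group; for each the path counted is the one that passes through a boat-shaped saddle point. A barrier counts from the minimum at the reactant end of the path; all energies are electronic, at ωB97M-V/def2-TZVP//B3LYP-D3(BJ)/def2-SVP in the gas phase. From 27.8 kcal/mol to 31.2 kcal/mol run the middle eight tenths of the card's barriers; the median of all is 30.0 kcal/mol. Estimating each member by the median of all the others gives a mean absolute error of 1.2 kcal/mol, and 85% of the members come out within two kcal/mol. Left out in its turn, this reaction is given 29.7 kcal/mol. 30.0 kcal/mol is the barrier from this reaction's own calculation. Of the card's barriers eight in ten fill a range, and this one lies inside it. Estimate and calculation lie 0.3 kcal/mol apart, the estimate too low; on the mean the card errs by 1.2 kcal/mol, so this miss is the smaller. At the saddle point, for S6-C7 eight of ten of the card's reactions have 2.58 Å to 2.69 Å, the card estimates 2.61 Å, and the calculation gives 2.60 Å; for O3-C8 eight of ten of the card's reactions have 1.90 Å to 1.93 Å, the card estimates 1.91 Å, and the calculation gives 1.90 Å.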